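The forecaster could see the two drawn structures, the labels on the reacting atoms and the bonds that change. It could see no energy, no distance and no geometry of the saddle point.

The reactant is `O1[C@H]2[C:1](=[O:4])[CH2:8][C@@H:7]12`. It has a four-membered ring that carries a ketone and shares two carbons with a three-membered ring holding an oxygen. C8 is the methylene carbon of the four-membered ring, bonded to the carbonyl carbon C1 on one side and to C7 on the other, and H8 is one of its hydrogens. C7 is one of the two carbons shared by both rings. The product is `O1[C@@H]([C:1]([O-:4])=[CH+:8])[CH2:7]1`. In it the four-membered ring is open and the three-membered ring with its oxygen is intact. Between the two drawings C8-C7 breaks, C8-H8 breaks and C7-H8 forms, so C7 becomes a methylene carbon and C8 keeps one hydrogen and its bond to C1. The drawing gives C8 a formal positive charge and O4 a formal negative one.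

The forecaster reasoned that a carbon like C8 in the product is very costly to make. It thought that opening the four-membered ring would pay back only part of that cost. The product should therefore stand high above the reactant, in the forecaster's view. The forecaster pictured the step as the reverse of such a carbon inserting into a bond between carbon and hydrogen, and it reasoned that an insertion of that kind would need only a small push. The barrier was therefore expected to sit only a little above the product. The forecaster argued that a step costing so much should have a late transition state. It expected C8-C7 to be largely broken there, and it thought that the bridging hydrogen would keep the two carbons within reach of each other. H8 should be mostly handed over to C7, the forecaster reasoned, so that C8-H8 would be well stretched.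

The saddle point and the energies at ωB97X-D3/def2-TZVP are those of the data set of Grambow, Pattanaik and Green: enthalpies in the gas phase, each side as the set optimised it. The set checked that the motion of the imaginary mode fits the bonds that change and reports no path followed down from the saddle point. Bond orders (Wiberg, IAO basis) and IAO charges are ours, at B3LYP-D3(BJ)/def2-SVP on the set's geometries, as is any energy named at that level.

At the saddle point C7, C8 and H8 form a ring of three atoms. The carbon-carbon bond comes up for inspection now. The optimised reactant has a C8-C7 distance of 1.53 Å in the reactant, and the saddle point has a C8-C7 distance of 2.18 Å at the transition state. The forecast of 2.30 Å for C8-C7 is 0.12 Å longer than the calculated value and counts as a hit.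

Next is the hydrogen. On the side of C8 the calculation finds a C8-H8 distance of 1.09 Å in the reactant and a C8-H8 distance of 1.34 Å at the transition state. On that distance, the forecast of 1.45 Å for C8-H8 is 0.11 Å longer than the calculated value and counts as a hit. On the side of C7 there is a C7-H8 distance of 1.23 Å, beside a C7-H8 distance of 1.09 Å in the product. Setting the two contacts of H8 side by side, C8-H8 at the transition state, 1.34 Å, is longer than C7-H8, 1.23 Å.

The bond orders describe the same three-atom ring. They show a C7-H8 bond order of 0.53 at the transition state, a C8-H8 bond order of 0.40 and a C8-C7 bond order of 0.33. The neighbouring carbonyl part has an O4-C1 bond order of 1.75 and a C1-C8 bond order of 1.20. As shares of each bond's own change: C7-H8 has made 56% of its change in bond order, C8-H8 has made 58% of its change in bond order, and C8-C7 has made 67% of its change in bond order. The three forming and breaking bonds have made 60% of their change in bond order on average. As to where the saddle point stands between the two sides, the blind forecast that the transition state would be late holds: the saddle point is late.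

The charges on the three atoms can be read in pairs. C8 carries -0.33 e on C8 in the reactant and -0.33 e on C8 at the transition state. H8 carries 0.16 e on H8 in the reactant and 0.18 e on H8 at the transition state. C7 carries 0.07 e on C7 in the reactant and 0.05 e on C7 at the transition state.

That leaves the energies. For the step as a whole the data set has a 68.4 kcal/mol reaction energy. The way back has a reverse barrier above the product that comes to 10.9 kcal/mol. In the forward direction the computed result is a barrier of 79.3 kcal/mol above the reactant. The blind forecast of 85.0 kcal/mol for the barrier lies 5.7 kcal/mol over the calculated value.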